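Problem as set. Take the step `[H]/N=[CH:6]/[C:3](C)=[C:7](/C)[O:5]N>>C[C:7]#[C:3]C.[H]/N=[CH:6]/[O:5]N`, in which one molecule falls apart into two. On the convention: energies are given in electronic energy at B3LYP-D3/TZVP in the gas phase, unless something else is named, and a barrier is counted from the reactant as the data set optimised it on its own. The energies are the RGD1 data set's own, at B3LYP-D3/TZVP; the set assigned the saddle point to this reaction with a trained classifier and reports no path followed from it at a DFT level; bond orders and charges are ours, at B3LYP-D3(BJ)/def2-SVP on the data set's geometries. Wanted: how high is the barrier, and where between the two sides does the saddle point sit?

Solution. Read the structures. In the reactant the imine carbon C6 hangs on C3, and the oxygen O5, which carries an amino group, hangs on C7. C3 and C7 each carry a methyl group and share a double bond. In the products C6 is bonded to O5, and what remains of the carbon skeleton is the alkyne `C[C:7]#[C:3]C`. So C6-O5 forms, C3-C6 breaks and C7-O5 breaks. The four reacting atoms C3, C6, O5 and C7 make a ring of four at the transition state.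

How high should that be? The forecaster reasoned that a four-membered cyclic arrangement for shifting a carbon substituent would be electronically disfavoured. It reasoned that the C7-C3 unit would have to be a bent, unfinished alkyne with its methyl groups still out of line. The forecaster thought that the imine nitrogen might support some positive character on C6, and that O5 might take up negative character. The forecaster judged that this help would stay short of a strong push-pull effect. It reasoned that giving up two sigma bonds for one new sigma bond and one extra pi bond would be costly, so the barrier was expected to be very high.

The calculation gives an 82.1 kcal/mol barrier in electronic energy at B3LYP-D3/TZVP in the gas phase (above the reactant as the data set optimised it on its own). On the barrier height: the blind forecast of 68.0 kcal/mol for the barrier in electronic energy at B3LYP-D3/TZVP in the gas phase (above the reactant as the data set optimised it on its own) came out 14.1 kcal/mol too low. For the two sides it gives a reaction energy of 30.1 kcal/mol in electronic energy at B3LYP-D3/TZVP in the gas phase (between the molecules of the two sides, each as the data set optimised it on its own). The back reaction then has a reverse barrier of 52.0 kcal/mol in electronic energy at B3LYP-D3/TZVP in the gas phase (above the separate products, each as the data set optimised it on its own).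

What does the ring look like? The forecaster expected the new carbon-oxygen contact to be still distant and only partly formed. It expected the breaking carbon-oxygen bond to be clearly stretched. The calculated geometry shows 1.59 Å for C6-O5 and 1.70 Å for C3-C6 and 1.98 Å for C7-O5 at the transition state. On the new bond: the forecast of 2.05 Å for C6-O5 came out 0.46 Å too long. On the breaking bond to oxygen: the forecast of 1.92 Å for C7-O5 came out 0.06 Å too short, which counts as a hit.

How far has each bond come? A note on definitions for later: charges are IAO charges and bond orders are Wiberg bond orders in the IAO basis, at B3LYP-D3(BJ)/def2-SVP on the data set's geometries. On the bond that forms: C6-O5 has made 63% of its change in bond order at the transition state. On the two that break: C3-C6 has made 37% of its change in bond order, and C7-O5 has made 67% of its change in bond order. Comparing within the saddle point, at the transition state, C3-C6 is less advanced than C6-O5, and at the transition state, C7-O5 is further along than C3-C6. The alkyne question is answered by C7-C3 with a bond order of 2.10 at the transition state. For the charge separation the calculation gives 0.18 e on C6 and -0.29 e on O5. As an average, the three forming and breaking bonds have made 55% of their change in bond order on average, and the calculation gives a synchronicity of 0.83 at the transition state. On position: the saddle point is central.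

Answer: a barrier of 82.1 kcal/mol in electronic energy at B3LYP-D3/TZVP in the gas phase (above the reactant as the data set optimised it on its own); a central transition state.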